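Question: what does "the barrier" of the rearrangement `CO[C:9](=[CH2:3])[O:8][CH2:4]/[CH:2]=[CH:1]/C(C)=O>>CO[C:9]([CH2:3][C@@H:1](C(C)=O)[CH:2]=[CH2:4])=[O:8]` mean, and how high is it?

Answer. One new bond, C3-C1, forms, and one bond, O8-C4, breaks. Around them the drawn structures shift their double bonds. C3-C9 drops to a single bond and C9-O8 rises to a double bond, which turns the ketene acetal end of `[CH2:3]=[C:9](OC)[O:8][CH2:4]/[CH:2]=[CH:1]/C(C)=O` into the methyl ester group of `[CH2:4]=[CH:2][C@@H:1]([CH2:3][C:9](=[O:8])OC)C(C)=O`. C2-C1 drops to a single bond and C4-C2 rises to a double bond, which leaves a vinyl group on C1, the carbon that also bears the acetyl group. The reacting atoms C1, C2, C4, O8, C9 and C3 form a ring of six atoms at the transition state, and the optimised saddle point has the boat shape. Only one molecule reacts, and there is one saddle point. How high does it lie, from which minimum is the height counted, and what do other levels of theory give for the same geometries?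

An energy needs its convention stated beforehand: the level is ωB97M-V/def2-TZVP//B3LYP-D3(BJ)/def2-SVP in the gas phase and the energies are given in electronic energy, unless something else is named; a barrier is counted from the reactant at its lowest located minimum. Under that convention the computed result is a barrier in electronic energy above the reactant at its lowest located minimum at ωB97M-V/def2-TZVP//B3LYP-D3(BJ)/def2-SVP in the gas phase that comes to 27.6 kcal/mol.

The starting point of the count comes next. The path that leads back from the saddle point ends in a minimum of its own on the reactant side. Counted from there, the same saddle point has a barrier in electronic energy above the minimum at the reactant end of the path at ωB97M-V/def2-TZVP//B3LYP-D3(BJ)/def2-SVP in the gas phase that comes to 21.7 kcal/mol.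

The level of theory is the other setting that can be changed while the geometries stay as they are. Set side by side, the barrier in electronic energy above the reactant at its lowest located minimum in the gas phase, always with the saddle point and the minima on both sides as optimised at B3LYP-D3(BJ)/def2-SVP, comes to 22.0 kcal/mol at B3LYP-D3(BJ)/def2-SVP, 25.5 kcal/mol at PBE0-D3(BJ)/def2-SVP, 26.5 kcal/mol at ωB97X-D/6-311+G(d,p) and 27.6 kcal/mol at ωB97M-V/def2-TZVP. Against the level of the geometries themselves, going from B3LYP-D3(BJ)/def2-SVP to PBE0-D3(BJ)/def2-SVP//B3LYP-D3(BJ)/def2-SVP, in electronic energy in the gas phase, raises the barrier, counted from the reactant at its lowest located minimum, by 3.6 kcal/mol. Likewise, going from B3LYP-D3(BJ)/def2-SVP to ωB97X-D/6-311+G(d,p)//B3LYP-D3(BJ)/def2-SVP, in electronic energy in the gas phase, raises the barrier, counted from the reactant at its lowest located minimum, by 4.5 kcal/mol.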